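`CO[C:2](=[CH2:3])[O:7][CH2:8][C:9](C(=O)N(C)C)=[CH2:6]`

What happens to the barrier of this rearrangement when the dimethylcarbamoyl group on C9 is exchanged for an acetamido group? The dimethylcarbamoyl member is the reaction `CO[C:2](=[CH2:3])[O:7][CH2:8][C:9](C(=O)N(C)C)=[CH2:6]>>CO[C:2]([CH2:3][CH2:6][C:9](C(=O)N(C)C)=[CH2:8])=[O:7]`; the acetamido member starts from `[CH2:6]=[C:9]([CH2:8][O:7][C:2](=[CH2:3])OC)NC(C)=O` and ends at `[CH2:8]=[C:9]([CH2:6][CH2:3][C:2](=[O:7])OC)NC(C)=O`. In both members the new bond C3-C6 forms between two methylene ends, O7-C8 breaks, and the reacting atoms form a ring of six atoms at the transition state. The product of each member is a methyl ester, with C8 as the new methylene end at C9. Neither the forming nor the breaking bond ends at C9. C9 is the atom between C6, which takes the new bond, and C8, which gives up its bond to O7. The varied group sits next to both of these carbons. How high is the barrier in each member? How far has each of the two bonds come at the transition state? What charge sits on the reacting atoms, and does the energy of the whole step change with the group?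

Throughout, the level is ωB97M-V/def2-TZVP//B3LYP-D3(BJ)/def2-SVP in the gas phase and the energies are given in electronic energy, unless something else is named; a barrier is counted from the reactant at its lowest located minimum. In the calculation, going from the dimethylcarbamoyl member to the acetamido member raises the barrier in electronic energy above the reactant at its lowest located minimum at ωB97M-V/def2-TZVP//B3LYP-D3(BJ)/def2-SVP in the gas phase by 5.2 kcal/mol, from 21.8 kcal/mol to 27.0 kcal/mol.

Now the transition states. Charges are IAO charges and bond orders are Wiberg bond orders in the IAO basis, at B3LYP-D3(BJ)/def2-SVP. Start with the forming bond: how far has C3-C6 come? The share of its change in bond order that C3-C6 has made at the transition state of the acetamido member, 26%, is smaller than that at the transition state of the dimethylcarbamoyl member, 32%. Then the breaking bond: how far has O7-C8 gone? The share of its change in bond order that O7-C8 has made at the transition state of the dimethylcarbamoyl member, 36%, is smaller than that at the transition state of the acetamido member, 45%. How do the two bonds stand against each other inside each member? O7-C8 and C3-C6 are about equally far along at the transition state of the dimethylcarbamoyl member, whereas at the transition state of the acetamido member, C3-C6 is less advanced than O7-C8. Along the path, the transition state is early in both members. Where does the step end? The reaction energy in electronic energy between the separate, relaxed molecules of the two sides at ωB97M-V/def2-TZVP//B3LYP-D3(BJ)/def2-SVP in the gas phase for the dimethylcarbamoyl member, -39.1 kcal/mol, and that for the acetamido member, -39.5 kcal/mol, are about the same.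

Back at the transition state, the charges on the reacting atoms are the remaining question. At C3, the charge on C3 at the transition state of the dimethylcarbamoyl member, -0.35 e, and that at the transition state of the acetamido member, -0.35 e, are about the same. O7 carries a charge of -0.42 e on O7 at the transition state of the dimethylcarbamoyl member, against a charge of -0.44 e on O7 at the transition state of the acetamido member. At C8, the charge on C8 at the transition state of the dimethylcarbamoyl member, -0.09 e, is more positive than that at the transition state of the acetamido member, -0.13 e. At C6, the charge on C6 at the transition state of the dimethylcarbamoyl member, -0.20 e, is more positive than that at the transition state of the acetamido member, -0.25 e. Does the charge on C6 go along with the barrier here? In this pair the lower barrier in electronic energy above the reactant at its lowest located minimum at ωB97M-V/def2-TZVP//B3LYP-D3(BJ)/def2-SVP in the gas phase goes with the less negative charge on C6 at the transition state.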